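`CC[CH:3](CC)[CH2:6][Se@:7](C)=[O:9]`

Which bonds between H3, O9, C3, C6 and Se7 are made and broken in `CC[CH:3](CC)[CH2:6][Se@:7](C)=[O:9]>>CC[C:3](CC)=[CH2:6].C[Se:7][OH:9]`?

As drawn, from left to right, this step is a selenoxide syn elimination.

The reactant, `CC[CH:3](CC)[CH2:6][Se@:7](C)=[O:9]`, is a selenoxide. Se7 carries a methyl group, O9 by a double bond, and the methylene carbon C6; it is a stereocentre as drawn. C6 is joined to C3, a tertiary carbon that bears two ethyl groups and H3. One bond has to be made: H3-O9 forms. Two have to go: H3-C3 breaks and C6-Se7 breaks. C3-C6 rises to a double bond in the alkene `[CH2:6]=[C:3](CC)CC`, where C3 bears the two ethyl groups and C6 is a terminal methylene. In `C[Se:7][OH:9]`, Se7 holds O9 by a single bond, and O9 bears the former H3.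

Barriers from the reactant at its lowest located minimum, in electronic energy, in the gas phase, on geometries optimised at B3LYP-D3(BJ)/def2-SVP. +8.5 kcal/mol: by so much this step's barrier moves from B3LYP-D3(BJ)/def2-SVP, 18.9 kcal/mol, to ωB97M-V/def2-TZVP, 27.4 kcal/mol. The moves of 151 steps computed alike in its class have the median +7.8 kcal/mol; between +6.2 kcal/mol and +9.4 kcal/mol fall eight of ten moves: this step lies inside that span. What carries over to a next step computed alike is the barrier at B3LYP-D3(BJ)/def2-SVP plus the class's median, with an allowance of 1.6 kcal/mol, as an estimate of the barrier at ωB97M-V/def2-TZVP: eight of ten or more of the steps counted came within the allowance. Left as they are, this step's two barriers are 8.5 kcal/mol apart; adding the median gives 26.7 kcal/mol and leaves 0.7 kcal/mol: within the allowance. This step belongs to the 151 steps counted.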